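`[F:6][C:7][F:5].CC[C:9]#[C:3]c1cccc([N+](=O)[O-])c1`

Which bonds have to be made and which broken, among C7, C3 and C9, in `[F:6][C:7][F:5].CC[C:9]#[C:3]c1cccc([N+](=O)[O-])c1>>CC[C:9]1=[C:3](c2cccc([N+](=O)[O-])c2)[C@:7]1([F:6])[F:5]`?

The step drawn here, read from left to right, is an addition of a singlet carbene to an alkyne (a cyclopropene forms).

What does the carbene bring? In `[F:6][C:7][F:5]`, C7 is a neutral carbon with two bonds, one to F5 and one to F6, and it carries no hydrogen. Those two fluorine atoms are the only groups on C7, and both stand on it again in the product.

What does the alkyne bring? In `CC[C:9]#[C:3]c1cccc([N+](=O)[O-])c1`, C9 and C3 are joined by a triple bond, and neither of them carries hydrogen. C9 bears an ethyl group, bonded through its methylene carbon. C3 bears an aryl group: a benzene ring bonded through one ring carbon, with a nitro group meta to that carbon. The nitro nitrogen carries a formal plus charge and one of its oxygens a formal minus charge, so the alkyne is neutral overall. The two alkyne carbons therefore bear different groups, an alkyl group on one and an aryl group on the other.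

Which bonds change? C7-C9 forms, a new bond from the carbene carbon to the carbon with the ethyl group. C7-C3 forms, a new bond from the carbene carbon to the carbon with the aryl group. C9-C3 drops to a double bond. No bond is drawn as breaking: the two reactants become one molecule, and every atom of both is still there. C7 goes from two bonds to four, and both new ones end on it.

What does the product look like? The product holds a three-membered ring. In `CC[C:9]1=[C:3](c2cccc([N+](=O)[O-])c2)[C@:7]1([F:6])[F:5]`, the ring is made of C3, C7 and C9, with the double bond between C9 and C3. C7 is the ring carbon with single bonds alone, and it bears F5 and F6. C9 keeps the ethyl group and C3 keeps the aryl group, with the nitro group still meta on the benzene ring.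

Counted from the complex of the two partners, the energies are electronic, at B3LYP-D3(BJ)/def2-SVP in the gas phase; how far a bond has come is measured by the share made of its change in Wiberg bond order from end to end of the path. The barrier comes to 7.2 kcal/mol, the reaction energy to -50.6 kcal/mol. The saddle point in numbers: C7-C9 2.49 Å (bond order 0.29) and C7-C3 2.02 Å (bond order 0.37). There the two forming bonds have come 32% of their way on the mean; in its class, 83 steps computed alike, the median is 25% and eight of ten lie between 19% and 36%: this step lies inside that span. Up to a reaction energy of -66.5 kcal/mol, their median, these steps make up the more downhill half, with saddle points at a median of 25%; the other half at 28%: in this class the bonds have come less far at the saddle points of the more downhill steps; this step is of the less downhill half. Three classes computed alike, in the order of their median reaction energies, each with that median and with the median of how far the bonds have come at its saddle points: this step's own class, 83 steps: -66.5 kcal/mol, 25%; 75 steps of the kind a transfer of two hydrogens from formic acid to an imine, drawn as one step: -19.4 kcal/mol, 50%; 82 steps of the kind a loss of dihydrogen from a cyclohexa-1,4-diene to an arene: -2.6 kcal/mol, 48%. On a next step of this step's class allow for 11 points to either side of the class's median: eight of ten or more of its steps lie within that; less far the more downhill that next step is.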